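Two small molecules take part, `CC(=O)/[CH:7]=[N+:3](/C)[CH2-:5]` and `NC(=O)[CH:4]=[CH2:2]`. The former has an acetyl group on C7, and C7 is drawn with a double bond to N3. That nitrogen bears the formal positive charge and a methyl group, and its remaining neighbour is C5, a methylene end with the formal negative charge. The partner has a primary amide group on C4, while C2 is the unsubstituted methylene end of its carbon-carbon double bond. Each reacting carbon of the partner therefore has its counterpart in the former: C7 is paired with C2, and C5 with C4.

The step drawn here, read from left to right, is a 1,3-dipolar cycloaddition of an azomethine ylide to an alkene.

The product is drawn as `CC(=O)[C@H:7]1[N:3](C)[CH2:5][C@H:4](C(N)=O)[CH2:2]1`. Three atoms of one partner and two of the other make up its ring, which is five-membered and holds one nitrogen. Reading round that ring, C7-C2 is a new bond and C5-C4 is a new bond, while C2-C4 and C7-N3 each drop to a single bond. C2 now stands between the two substituted ring carbons, with the acetyl group still on C7 and the amide group still on C4. The methyl group stays on N3, and the formal charges of the drawn ylide are gone. C7 and C4 are both drawn with a defined configuration. The transition state on this path has the endo shape.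

The structures leave several matters open. How high is the barrier, and where on the path does the transition state lie? And do C7-C2 and C5-C4 change together or one after the other?

Two conventions apply to all that comes next. Throughout, barriers are counted from the complex of the two partners; unless something else is named they are given in electronic energy, in the gas phase, at B3LYP-D3(BJ)/def2-SVP; bond orders are Wiberg bond orders in the IAO basis.

On the way up, the place to look in the molecule is the pair of gaps between the carbons that are to be joined. 26% into the stretch of the path in which the bonds change, the electronic energy at B3LYP-D3(BJ)/def2-SVP in the gas phase stands at 4.1 kcal/mol above the complex of the two partners; C7-C2 is 2.44 Å long (bond order 0.21), C5-C4 is 2.52 Å long (0.17).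

The next place to look is the top of the climb. The transition state comes at 40% of the stretch of the path in which the bonds change. For this saddle point the calculation gives a barrier in electronic energy above the complex of the two partners at B3LYP-D3(BJ)/def2-SVP in the gas phase that comes to 5.2 kcal/mol, set beside a barrier in electronic energy above the complex of the two partners at ωB97M-V/def2-TZVP//B3LYP-D3(BJ)/def2-SVP in the gas phase that comes to 6.3 kcal/mol. Judged by how far the bond changes have come, the transition state is early.

How do the two new bonds stand relative to each other at this saddle point? There, C7-C2 and C5-C4 are about equally far along at the transition state. Over the path as a whole, along the path C7-C2 and C5-C4 change together, and the path has a single stage. Taking each new bond on its own, C7-C2 is half changed at 54% of the stretch of the path in which the bonds change, and C5-C4 is half changed at 57% of that stretch.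

Beyond the saddle point, the same two pairs of carbons remain the place to look, now with the energy on the descending side of the profile. 49% into the stretch of the path in which the bonds change, the electronic energy at B3LYP-D3(BJ)/def2-SVP in the gas phase stands at 4.5 kcal/mol above the complex of the two partners; C7-C2 is 2.18 Å long (bond order 0.44), C5-C4 is 2.25 Å long (0.39). The point at 49% of that stretch is not the path's end: its energy stands 39.8 kcal/mol above the minimum at the product end of the path. The calculation gives a reaction energy of -35.3 kcal/mol in electronic energy between the minima at the two ends of the path at B3LYP-D3(BJ)/def2-SVP in the gas phase. B3LYP-D3(BJ)/def2-SVP puts this step's reaction energy too high: on the same geometries ωB97M-V/def2-TZVP gives -44.0 kcal/mol.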